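`CCC[C:1]#[N+:6][S-:2].c1csc([CH:4]=[CH2:8])n1`

Both reactions start from the same molecule, `CCC[C:1]#[N+:6][S-:2]`, and it meets a vinyl group in each. Two bonds must form: C1-C4 and S2-C8. C4-C8 drops to a single bond. The thiazol-2-yl group stands on C4 in `[CH2:8]=[CH:4]c1nccs1`, and the methylthio group stands on C4 in `[CH2:8]=[CH:4]SC`. C8 is a bare methylene end in both alkenes. The one change in structure thus sits directly on an atom that gains a bond.

What should such a change do? The forecaster reasoned that this dipole would be best matched with an alkene having a low empty orbital. It expected the electron-poor thiazol-2-yl ring to lower that orbital markedly through conjugation with the alkene. The same ring was expected to stabilize a developing center at C4. The forecaster judged that the methylthio group would do less on both counts. The forecaster concluded that the thiazol-2-yl member would have the lower barrier, and it guessed a size for the gap.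

Barriers are counted from the separated molecules; unless something else is named they are given in electronic energy, in the gas phase, at ωB97M-V/def2-TZVP//B3LYP-D3(BJ)/def2-SVP. The blind forecast that the thiazol-2-yl member would have the lower barrier holds: the barrier in electronic energy above the separated molecules at ωB97M-V/def2-TZVP//B3LYP-D3(BJ)/def2-SVP in the gas phase for the thiazol-2-yl member, 3.2 kcal/mol, is lower than that for the methylthio member, 10.9 kcal/mol. On the size of the gap, the blind forecast of 2.0 kcal/mol for the gap by which the thiazol-2-yl member would lie below the other, both barriers taken in electronic energy above the separated molecules at ωB97M-V/def2-TZVP//B3LYP-D3(BJ)/def2-SVP in the gas phase, came out 5.7 kcal/mol too small.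

Counted between the two members, the barrier in electronic energy above the separated molecules at ωB97M-V/def2-TZVP//B3LYP-D3(BJ)/def2-SVP in the gas phase of the thiazol-2-yl member lies 7.7 kcal/mol below that of the methylthio member. For comparison, the barrier in electronic energy above the separated molecules at B3LYP-D3(BJ)/def2-SVP in the gas phase for the thiazol-2-yl member, -1.7 kcal/mol, is lower than that for the methylthio member, 5.6 kcal/mol.

What do the two transition states look like at the bonds being made? By bond order is meant the Wiberg bond order in the IAO basis, at B3LYP-D3(BJ)/def2-SVP. The transition state is early in both members.

The varied group stands on C4, and the bond that C4 gains runs to C1. That bond is the one to inspect at the substituted carbon. C1-C4 at the transition state of the thiazol-2-yl member, 2.27 Å, is longer than that bond at the transition state of the methylthio member, 2.22 Å.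

C8 carries only hydrogens, and the bond it gains runs to S2. The same inspection applies at this end of the alkene. S2-C8 at the transition state of the methylthio member, 2.67 Å, is longer than that bond at the transition state of the thiazol-2-yl member, 2.55 Å.

How evenly do the two new bonds come along? At the transition state of the methylthio member, C1-C4 and S2-C8 are about equally far along. Between the members, the two members are about the same in the share of its change in bond order that C1-C4 has made and the share of its change in bond order that S2-C8 has made, all at the transition state.

Where does the step end? Both products are drawn with one new ring, running through C1, N6, S2, C8 and C4, with C1 double-bonded to N6 and the varied group still on C4. The reaction energy in electronic energy between the separate, relaxed molecules of the two sides at ωB97M-V/def2-TZVP//B3LYP-D3(BJ)/def2-SVP in the gas phase for the methylthio member, -48.8 kcal/mol, and that for the thiazol-2-yl member, -49.2 kcal/mol, are about the same.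

Which of the two distances goes along with the barrier in this pair?

In this pair the lower barrier in electronic energy above the separated molecules at ωB97M-V/def2-TZVP//B3LYP-D3(BJ)/def2-SVP in the gas phase goes with the shorter S2-C8 distance at the transition state.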